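A sceptic begins with what the drawing itself settles: `o1[cH:3][cH:2][cH:9][cH:6]1.C[C:1](c1ccc(OC(F)(F)F)cc1)=[S:4]>>C[C@:1]1(c2ccc(OC(F)(F)F)cc2)[C@H:3]2O[C@H:6]([CH:9]=[CH:2]2)[S:4]1`. C1 carries a methyl group and a benzene ring with the trifluoromethoxy group opposite the point of attachment, and C1 is doubly bonded to S4. On the other side stands the furan ring: C3 and C6 each carry one hydrogen and each are bonded to the ring oxygen, while C2 and C9 lie between them. In the product, C3-C1 and C6-S4 are the two new bonds. C1-S4, C2-C3 and C6-C9 drop to single bonds, and C2-C9 rises to a double bond. The ring oxygen now bridges C3 and C6. The step drawn here, read from left to right, is a hetero-Diels-Alder reaction of a diene with a thiocarbonyl compound. At the saddle point the reacting atoms form a ring of six atoms, and the arrangement is exo.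

What does the drawing leave open? How high is the barrier, and high above what? Does that number stay put on the same geometries when the method changes? And where does the step end in energy? None of this can be read off the structures, so each question needs its own number.

A barrier means nothing until its terms are named. Here the level is ωB97M-V/def2-TZVP//B3LYP-D3(BJ)/def2-SVP in the gas phase, energies are told in electronic energy and a barrier is measured from the separated molecules, save where something else is named. On those terms the climb to the saddle point comes out as a 12.9 kcal/mol barrier at ωB97M-V/def2-TZVP//B3LYP-D3(BJ)/def2-SVP in the gas phase, in electronic energy, above the separated molecules.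

What happens when the count starts elsewhere? The two partners also form a complex, and this minimum at the reactant end of the path is a starting point of its own. From there the same saddle point carries a 17.5 kcal/mol barrier at ωB97M-V/def2-TZVP//B3LYP-D3(BJ)/def2-SVP in the gas phase, in electronic energy, above the complex of the two partners. How far apart do the two zeros lie? Counted from the complex of the two partners the barrier in electronic energy at B3LYP-D3(BJ)/def2-SVP in the gas phase is 6.6 kcal/mol higher than counted from the separated molecules. Keep basis-set superposition in mind: with a double-zeta basis, partners that sit close use each other's basis functions, so the complex and the saddle point both come out a few kcal/mol too low relative to the separated molecules.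

Next comes the method. The structures stay put, so what do other levels make of them? Keeping the structures of the saddle point and of the minima on both sides as B3LYP-D3(BJ)/def2-SVP gave them, the barrier in electronic energy above the separated molecules in the gas phase is 10.5 kcal/mol at B3LYP-D3(BJ)/def2-SVP, 10.9 kcal/mol at M06-2X/6-311+G(d,p), 12.5 kcal/mol at ωB97X-D/def2-SVP and 12.9 kcal/mol at ωB97M-V/def2-TZVP. Each of those values needs its shift against the level that supplied the geometries. With B3LYP-D3(BJ)/def2-SVP as the reference, M06-2X/6-311+G(d,p)//B3LYP-D3(BJ)/def2-SVP moves the barrier, counted from the separated molecules, by no more than 0.4 kcal/mol, in electronic energy in the gas phase: the two values count as about the same. With B3LYP-D3(BJ)/def2-SVP as the reference, ωB97X-D/def2-SVP//B3LYP-D3(BJ)/def2-SVP gives a barrier, counted from the separated molecules, that is 2.0 kcal/mol higher, in electronic energy in the gas phase.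

One question remains: where does the step lead? The step shows a reaction energy of 3.5 kcal/mol at B3LYP-D3(BJ)/def2-SVP in the gas phase, in electronic energy, between the minima at the two ends of the path. The step also shows a reaction energy of -3.4 kcal/mol at ωB97M-V/def2-TZVP//B3LYP-D3(BJ)/def2-SVP in the gas phase, in electronic energy, between the minima at the two ends of the path.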